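What can be read off the drawing before any number is asked for? The reactant is `[H]/N=[CH:7]/[C:5](O)(C(O)(O)[CH:3]=[O:2])[OH:9]`. C5 carries two hydroxyl groups, one of them O9 with its hydrogen H9, and it carries the imine carbon C7. Next to C5 sits a carbon with two further hydroxyl groups, and beyond that carbon stands the aldehyde, C3 with its oxygen O2. The product is `[H]/N=[CH:7]/[CH:3](C(O)(O)[C:5](O)=[O:9])[OH:2]`. Comparing the two drawings gives the list of changes. C5-C7 breaks and C3-C7 forms, so the imine carbon moves from the diol carbon to the aldehyde carbon. O9-H9 breaks and O2-H9 forms, so the hydrogen moves from the hydroxyl oxygen to the aldehyde oxygen. C5-O9 rises to a double bond, which leaves a carboxylic acid group at C5. C3-O2 drops to a single bond, which leaves an alcohol at C3. The reacting atoms close a ring of six atoms at the transition state.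

What would one expect from this alone? The forecaster reasoned that a carbon shift through such a ring should be costly, with a proton bridge and two changes among the heavy atoms to pay for. It expected the motion of the carbon atoms to fill the ascent, with H9 expected to stay on O9 meanwhile. The forecaster thought that H9 would cross only once the new carbon-carbon bond stood and O2 could take it up. From this the forecaster concluded that C5-C7 would change before O2-H9. It also expected a transition state midway along the path, and it expected two stages through one transition state, the proton transfer coming on the descent.

A sceptic wants conventions fixed before trusting any figure. For the energies, the level is B3LYP-D3(BJ)/def2-SVP in the gas phase and the energies are given in electronic energy, unless something else is named; a barrier is counted from the minimum at the reactant end of the path. For the bonds, by bond order is meant the Wiberg bond order in the IAO basis, by charge the IAO charge.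

Where do the four bonds stand at the start of the stretch, and what has already been paid there? In the calculation, 1% into the stretch of the path in which the bonds change, the electronic energy at B3LYP-D3(BJ)/def2-SVP in the gas phase stands at 24.2 kcal/mol above the minimum at the reactant end of the path; C3-C7 is 2.45 Å long (bond order 0.04), O2-H9 is 1.72 Å long (0.10), C5-C7 is 1.72 Å long (0.82), O9-H9 is 0.98 Å long (0.76).

The next thing to know is the height of the top. The path passes over a barrier in electronic energy above the minimum at the reactant end of the path at B3LYP-D3(BJ)/def2-SVP in the gas phase that comes to 49.8 kcal/mol. Does a second functional with a wider basis change the figure? On the same geometries it yields a barrier in electronic energy above the minimum at the reactant end of the path at ωB97M-V/def2-TZVP//B3LYP-D3(BJ)/def2-SVP in the gas phase that comes to 55.3 kcal/mol. As to the height, the blind forecast of 35.0 kcal/mol for the barrier in electronic energy above the minimum at the reactant end of the path at B3LYP-D3(BJ)/def2-SVP in the gas phase lies 14.8 kcal/mol under the calculated value.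

Where along the stretch does that top lie? The computed path says that the transition state lies at 43% of the stretch of the path in which the bonds change. On the matter of position, the blind forecast that the transition state would be central does not hold: judged by how far the bond changes have come, the transition state is early.

What do the carbon atoms and the hydrogen look like just past the top? The lengths to watch are those from C7 to its two carbon partners and from H9 to its two oxygen partners. There, 49% into the stretch of the path in which the bonds change, the electronic energy at B3LYP-D3(BJ)/def2-SVP in the gas phase stands at 47.7 kcal/mol above the minimum at the reactant end of the path; C3-C7 is 2.08 Å long (bond order 0.48), O2-H9 is 1.26 Å long (0.42), C5-C7 is 2.22 Å long (0.22), O9-H9 is 1.19 Å long (0.44).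

How do the two bonds to H9 relate to each other? The computed answer is that along the path O9-H9 and O2-H9 change together. And how does the breaking carbon-carbon bond compare with them at the top? Two statements are available: at the transition state, C5-C7 is further along than O9-H9, and at the transition state, C5-C7 is further along than O2-H9.

Does that fix a sequence for the whole path? The blind forecast that C5-C7 would change before O2-H9 along the path has the numbers leaning in its favour: they put C5-C7 ahead, though not by enough on every measure for a firm call.

One question remains, the number of stages. The forecast that the path would run in two stages does not hold: along the path the bonds change in one stage.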